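Notes to self on one saddle point, read from the drawing up.

On the left of `F[B-:6](F)([CH2:3][CH:9]=[CH2:4])[N+:8](C1CC1)=[CH2:1]>>F[B:6](F)[N:8](C1CC1)[CH2:1][CH2:4][CH:9]=[CH2:3]`, B6 carries two fluorines, the allyl chain through C3, and N8. B6 bears a formal minus charge and N8 a formal plus. N8 also holds the cyclopropyl group and is double-bonded to C1, a methylene end. In the chain, C3 is joined to C9, and C9 is double-bonded to C4, the terminal methylene. On the right, C4 is bonded to C1, the chain's double bond lies between C9 and C3, and B6 keeps N8 and its two fluorines. Neither B6 nor N8 carries a formal charge there. So C4-C1 forms and C3-B6 breaks, while N8-C1 drops to a single bond, C4-C9 drops to a single bond and C9-C3 rises to a double bond.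

As drawn, from left to right, this step is a transfer of the allyl group from boron to the imine carbon within the adduct of an allylborane with an imine, over a ring of six, giving an aminoborane.

At the saddle point the reacting atoms form a ring of six atoms, boat in shape. That saddle point and the minima on both sides were optimised at B3LYP-D3(BJ)/def2-SVP in the gas phase. Every other level in these notes is a single point on those geometries. What does going to each of those levels do to the barrier? How high is the barrier at each one? And what reaction energy goes with each?

For these notes, unless the sentence names something else, read every energy as electronic energy at B3LYP-D3(BJ)/def2-SVP in the gas phase and every barrier as measured from the reactant at its lowest located minimum.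

Shifts come first, starting with the level that has the same basis set and carries no D3 term in its name. For this step, from B3LYP-D3(BJ)/def2-SVP to B3LYP/def2-SVP//B3LYP-D3(BJ)/def2-SVP the barrier, counted from the reactant at its lowest located minimum, rises by 1.9 kcal/mol; both barriers are in electronic energy in the gas phase. Next on my list is a different functional with a different basis set. For the same saddle point, from B3LYP-D3(BJ)/def2-SVP to M06-2X/6-31G(d)//B3LYP-D3(BJ)/def2-SVP the barrier, counted from the reactant at its lowest located minimum, rises by 1.4 kcal/mol; both barriers are in electronic energy in the gas phase. The remaining two levels share one functional and differ in basis set. Taking the pair in turn, from B3LYP-D3(BJ)/def2-SVP to ωB97X-D/def2-SVP//B3LYP-D3(BJ)/def2-SVP the barrier, counted from the reactant at its lowest located minimum, rises by 2.6 kcal/mol; both barriers are in electronic energy in the gas phase. For its partner, from B3LYP-D3(BJ)/def2-SVP to ωB97X-D/def2-TZVP//B3LYP-D3(BJ)/def2-SVP the barrier, counted from the reactant at its lowest located minimum, rises by 3.3 kcal/mol; both barriers are in electronic energy in the gas phase.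

Now the barriers themselves, beginning at the level of the geometry and then in the same order. The step has an 11.5 kcal/mol barrier at B3LYP-D3(BJ)/def2-SVP in the gas phase, in electronic energy, above the reactant at its lowest located minimum. Next comes a 13.4 kcal/mol barrier at B3LYP/def2-SVP//B3LYP-D3(BJ)/def2-SVP in the gas phase, in electronic energy, above the reactant at its lowest located minimum. The third entry in my notes is a 12.9 kcal/mol barrier at M06-2X/6-31G(d)//B3LYP-D3(BJ)/def2-SVP in the gas phase, in electronic energy, above the reactant at its lowest located minimum. The pair then opens with a 14.1 kcal/mol barrier at ωB97X-D/def2-SVP//B3LYP-D3(BJ)/def2-SVP in the gas phase, in electronic energy, above the reactant at its lowest located minimum. Its partner gives a 14.8 kcal/mol barrier at ωB97X-D/def2-TZVP//B3LYP-D3(BJ)/def2-SVP in the gas phase, in electronic energy, above the reactant at its lowest located minimum.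

Then the other end of the path, the product as drawn, in the same order of levels. The step comes with a -26.8 kcal/mol reaction energy at B3LYP-D3(BJ)/def2-SVP in the gas phase, in electronic energy, between the reactant and the product, each at its lowest located minimum. Next in line stands a -27.7 kcal/mol reaction energy at B3LYP/def2-SVP//B3LYP-D3(BJ)/def2-SVP in the gas phase, in electronic energy, between the reactant and the product, each at its lowest located minimum. The third entry is a -28.9 kcal/mol reaction energy at M06-2X/6-31G(d)//B3LYP-D3(BJ)/def2-SVP in the gas phase, in electronic energy, between the reactant and the product, each at its lowest located minimum. The pair opens with a -29.5 kcal/mol reaction energy at ωB97X-D/def2-SVP//B3LYP-D3(BJ)/def2-SVP in the gas phase, in electronic energy, between the reactant and the product, each at its lowest located minimum. Its partner gives a -29.5 kcal/mol reaction energy at ωB97X-D/def2-TZVP//B3LYP-D3(BJ)/def2-SVP in the gas phase, in electronic energy, between the reactant and the product, each at its lowest located minimum.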